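`CC(C)(C)[C:8]#[N+:5][N-:7]C.C[CH:2]=[CH2:1]>>CC(C)(C)[C:8]1=[N:5][N:7](C)[C@@H:2](C)[CH2:1]1`

`CC(C)(C)[C:8]#[N+:5][N-:7]C.CO[CH:2]=[CH2:1]>>CO[C@@H:2]1[N:7](C)[N:5]=[C:8](C(C)(C)C)[CH2:1]1`

The pair shown is made of two reactions of a single class: each time, from left to right as drawn, a 1,3-dipolar cycloaddition of a nitrile imine to an alkene.

Same in both: the left-hand side holds the nitrile imine, a chain of C8, N5 and N7, with a tert-butyl group on C8 and a methyl group on N7; N5 carries the formal plus charge and N7 the formal minus charge. The other molecule on the left is an alkene with its double bond between C1 and C2, C1 being the methylene end. The right-hand side holds one molecule, a five-membered ring of C8, N5, N7, C2 and C1, with no formal charges. New on the right-hand side are two bonds, C8-C1 and N7-C2. C1-C2 drops to a single bond. C8-N5 is drawn triple on the left-hand side and double on the right-hand side. As drawn, no link between two atoms is gone. The one changed group is the substituent on C2: a methyl group in the methyl member, a methoxy group, joined through its oxygen, in the methoxy member. On the left-hand side it sits on C2 as an alkene carbon, and on the right-hand side on C2 as a ring carbon bonded to N7 and C1: directly on an atom whose bonds change.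

Lower means further towards the negative; at 1.0 kcal/mol or less apart, two reaction energies are too close to call; one definition serves both members: right-hand side less left-hand side, taken between the separate, relaxed molecules of the two sides; the same structures, those optimised in the gas phase, are used in both media; the four reaction energies are electronic energies, computed at B3LYP-D3(BJ)/def2-SVP.

Taken in the gas phase, the reaction energy is -66.6 kcal/mol in the methyl member's case and -65.7 kcal/mol in the methoxy member's: too close to call, the difference being 0.9 kcal/mol.

The methyl member has a reaction energy of -65.9 kcal/mol in a conductor-like polarizable continuum model of toluene, the methoxy member one of -64.8 kcal/mol: a difference of 1.1 kcal/mol, and the methyl member lies lower.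

Run the methoxy member's reaction forwards and the methyl member's backwards, on paper: the energy of that exchange is the methoxy member's reaction energy less the methyl member's.

On going from the gas phase to the conductor-like model of toluene the reaction energy of the methyl member shifts by +0.7 kcal/mol, the one of the methoxy member by +0.9 kcal/mol; the difference was +0.9 kcal/mol and becomes +1.1 kcal/mol: a change of 0.2 kcal/mol.

From 213 reactions of this class 178 pairs were formed and counted: a reaction energy shifts by 0.7 kcal/mol in the median, a difference by 0.4 kcal/mol (sizes only); eight in ten differences change by 0.6 kcal/mol at most; ranking is possible in the gas phase for 123 pairs: in the conductor-like model of toluene the ranking comes out the same in 114, opposite in none, too close to call in 9; this pair is one of the pairs counted for the class.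

For a pair of the class that was not counted, carry the difference in the gas phase over unchanged; eight times out of ten the difference in the conductor-like model of toluene lies within 0.6 kcal/mol of that; the ranking is kept in 114 of 123 ranked pairs; a difference changes by 0.4 kcal/mol in the median, a reaction energy on its own shifts by 0.7 kcal/mol: more, though not twice as much; the counts compare one setting with the other and give no verdict on the continuum model.

This pair: a change of 0.2 kcal/mol in the difference, within the 0.6 kcal/mol that covers eight pairs in ten; the call is too close in the gas phase; in the conductor-like model of toluene the lower reaction energy belongs to the methyl member.

How often such an estimate holds was counted on some computed cases of the class; for further cases it may hold less often.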